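The question is what this step does to the bonds of its reactant, and between which labelled atoms. As drawn in `CCC[C@@:7]1(C)[CH2:1][C:2](=O)[O:3]1>>CCC[C:7](C)=[CH2:1].O=[C:2]=[O:3]`, a propyl chain and a methyl group sit on C7, C1 is a methylene carbon, and C2 carries the carbonyl oxygen. The step drawn here, read from left to right, is a loss of carbon dioxide from a beta-lactone ([2+2] cycloreversion to an alkene). The reactant `CCC[C@@:7]1(C)[CH2:1][C:2](=O)[O:3]1` is one molecule with a four-membered ring of three carbons and one oxygen. The product side holds two separate molecules, the alkene `[CH2:1]=[C:7](C)CCC` and carbon dioxide `O=[C:2]=[O:3]`. Two bonds of the ring break: C1-C2 and C7-O3. No bond joins atoms that were apart in the reactant. C1-C7 rises to a double bond, the one double bond of the alkene, with C1 as its methylene end. O3-C2 rises to a double bond, and O3, the ring oxygen of the reactant, becomes the second oxygen on C2 in carbon dioxide. C7 is a stereocentre in the reactant and is none in the alkene. The geometries, the harmonic frequencies and the energies all come from one level, B3LYP-D3(BJ)/def2-SVP in the gas phase; each reaction energy is the difference between the separate, relaxed molecules of the two sides: what the product side has, less what the reactant side has; in this class one molecule becomes two; 298.15 K, every species an ideal gas at 1 atm. In electronic energy the reaction energy is -6.1 kcal/mol, in free energy -20.1 kcal/mol: this step's correction comes to -14.0 kcal/mol. -12.2 kcal/mol is the entropy term by itself: splitting one molecule into two trades vibration for translation and rotation; the remaining -1.8 kcal/mol of the correction comes from zero-point energy and thermal enthalpy. Taking every class together, over 8,144 computed steps in which one molecule becomes two, none larger than 24 non-hydrogen atoms, -15.1 kcal/mol is the median correction, and from -17.1 kcal/mol to -13.3 kcal/mol lie four in five; for a similar step of a class not counted here: take 15.1 kcal/mol off its electronic reaction energy; margin 2.0 kcal/mol. That margin comes from the steps counted, most of which lose a small molecule, and does not hold for every class: many steps that split a molecule take off about 18 kcal/mol. The 172 steps counted for this class have their median correction at -13.4 kcal/mol, and four in five of the corrections lie between -14.3 kcal/mol and -13.1 kcal/mol; this step's own correction lies inside that range. With the class known, take 13.4 kcal/mol off a further step's electronic reaction energy to get the one in free energy, with a margin of 0.9 kcal/mol, that range's farthest reach from its median; it is the correction's spread that the margin measures: how accurate the reaction energy is at this level is another matter. The coarser rule, worked on this step, gives -21.2 kcal/mol where the calculation has -20.1 kcal/mol: 1.1 kcal/mol apart, inside the coarser rule's margin of 2.0 kcal/mol. The class's rule on this step: -6.1 kcal/mol less 13.4 kcal/mol gives -19.5 kcal/mol, 0.6 kcal/mol from the computed -20.1 kcal/mol, inside the class's margin of 0.9 kcal/mol; the nearer estimate is the class's.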